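`CC(C)c1ccc(-[c:8]2[n:4][s:7][c:6](=O)[o:1]2)cc1`

The bonds that have to be broken are C8-O1 and S7-C6, both of them bonds of the ring in the reactant, in the reaction `CC(C)c1ccc(-[c:8]2[n:4][s:7][c:6](=O)[o:1]2)cc1>>CC(C)c1ccc([C:8]#[N+:4][S-:7])cc1.O=[C:6]=[O:1]`.

As drawn, from left to right, this step is a loss of carbon dioxide from a 1,3,4-oxathiazol-2-one to a nitrile sulfide.

As drawn, no bond forms between atoms that stand apart in the reactant. The two breaking bonds are all that is severed, while C8-N4 and C6-O1 stay in place and change their order.

The reactant, `CC(C)c1ccc(-[c:8]2[n:4][s:7][c:6](=O)[o:1]2)cc1`, is a five-membered heterocycle that carries a carbonyl group and an aryl substituent. Its ring holds two carbons, one nitrogen, one sulfur and one oxygen. Going round it from the carbon that bears the aryl group, C8 is bonded to N4, N4 to S7, S7 to C6, C6 to O1, and O1 back to C8. C6 is the carbonyl carbon, with its second oxygen outside the ring.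

Cutting C8-O1 and S7-C6 divides this ring into two fragments. One holds C6, O1 and the carbonyl oxygen, and it departs as carbon dioxide, `O=[C:6]=[O:1]`. In that molecule C6 is bonded to its two oxygens and to nothing else. C6-O1 rises to a double bond.

The other fragment is the open chain of the nitrile sulfide, `CC(C)c1ccc([C:8]#[N+:4][S-:7])cc1`, in which the aryl group stands on C8, C8 on N4, and N4 on S7. C8-N4 rises to a triple bond. S7, bonded to N4 and C6 in the reactant, is left bonded to N4 alone and bears the formal negative charge of the product, and N4 bears the formal positive charge.

What a drawing of the two ends fixes is the connectivity and the formal charges, and nothing beyond them.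

As for what the reacting atoms bear, C8 carries the aryl group, a benzene ring with an isopropyl group in the para position. C6 carries the carbonyl oxygen. N4, S7 and O1 carry no substituent, and no hydrogen stands on any of the five ring atoms. The bond from C8 to the aryl group and the bond from C6 to the carbonyl oxygen are absent from the list of bonds that change, and the isopropyl group stays para on the benzene ring from one end of the step to the other.

Counted from the minimum at the reactant end of the path, the energies are electronic, at B3LYP-D3(BJ)/def2-SVP in the gas phase; how far a bond has come is measured by the share made of its change in Wiberg bond order from end to end of the path.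

The step has a barrier of 33.5 kcal/mol and a reaction energy of +8.5 kcal/mol.

The saddle point has C8-O1 at 2.05 Å (bond order 0.27) and S7-C6 at 2.19 Å (bond order 0.53).

There the two breaking bonds have come 62% of their way on the mean; in its class, 44 steps computed alike, the median is 62% and eight of ten lie between 61% and 63%: this step lies at that median.

These steps split at their median reaction energy, +8.6 kcal/mol: the less uphill half has its saddle points at a median of 62%, the other half at 62%: within a point of each other: in this class the two halves do not part; this step is of the less uphill half.

Beside two other classes computed alike, from the most downhill on, each with its median reaction energy and the median of how far the bonds have come at its saddle points: 120 steps of the kind an epoxidation of an alkene by a peracid (the Prilezhaev reaction): -52.6 kcal/mol, 28%; 415 steps of the kind a 1,3-dipolar cycloaddition of a nitrone to an alkene: -20.9 kcal/mol, 39%; this step's own class, 44 steps: +8.6 kcal/mol, 62%.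

Over the steps of this step's class the bond in C8-O1's place is the further along at the saddle point in 100 of every 100, the one in S7-C6's place in 0; in 0 the two are level or no call can be made; in this step C8-O1 is the further along.

A next step of this step's class has one point to allow for around the class's median: eight of ten or more of its steps keep within that. With the geometries unchanged, a better level, ωB97M-V/def2-TZVP, gives this step a barrier of 41.0 kcal/mol. ωB97M-V/def2-TZVP also gives this step a reaction energy of +17.2 kcal/mol, though it may overshoot there. At ωB97M-V/def2-TZVP the median reaction energy for this step's class would be about +18 kcal/mol in place of +8.6 kcal/mol.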